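`COC[C:4]#[N+:3][CH-:2][C:8](C)=[CH2:9]`

How does this open chain turn into a ring, and what does the energy do on the way?

The one bond that has to be made is C4-C9, and as drawn none has to be broken. Write the step down and keep it in front of you: `COC[C:4]#[N+:3][CH-:2][C:8](C)=[CH2:9]>>COC[C:4]1=[N:3][CH:2]=[C:8](C)[CH2:9]1`. Read the left side atom by atom. C4 carries the methoxymethyl group and is triply bonded to N3. N3 bears the positive formal charge, and its other neighbour, C2, bears the negative one. C2 is attached to C8, which carries the methyl group and a double bond to the methylene end, C9. Now read the right side. It is a five-membered ring with no formal charges.

The step drawn here, read from left to right, is a 1,5-electrocyclisation of a C-vinyl nitrile ylide.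

One convention for what comes next: by bond order is meant the Wiberg bond order in the IAO basis, by charge the IAO charge. Compare the two drawings and you can pick out what else changes: C2-C8 rises to a double bond, N3-C4 drops to a double bond, and C8-C9 drops to a single bond. Energies need a convention too: unless the sentence names something else, read every energy as electronic energy at B3LYP-D3(BJ)/def2-SVP in the gas phase and every barrier as measured from the minimum at the reactant end of the path.

Now walk the path from the reactant end, watching the gap between C4 and C9. At 3% of the stretch of the path in which the bonds change, the electronic energy at B3LYP-D3(BJ)/def2-SVP in the gas phase is 8.6 kcal/mol above the minimum at the reactant end of the path, with C4-C9 at 2.76 Å (bond order 0.13).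

Where does the transition state lie? 32% of the stretch of the path in which the bonds change lies before the transition state.

How far has the bond change come at that saddle point? Judged by how far the bond change has come at the transition state, 24% (under 40% early, over 60% late), the transition state is early; the per cent of the stretch says where it lies on the way, which is another measure.

How high is the barrier? The calculation finds an 11.9 kcal/mol barrier at B3LYP-D3(BJ)/def2-SVP in the gas phase, in electronic energy, above the minimum at the reactant end of the path. Beside it stands a 10.2 kcal/mol barrier at ωB97M-V/def2-TZVP//B3LYP-D3(BJ)/def2-SVP in the gas phase, in electronic energy, above the minimum at the reactant end of the path. The path has a single stage.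

At which place on the stretch is C4-C9 halfway through its change? C4-C9 reaches half of its change at 52% of the stretch of the path in which the bonds change.

Stay with C4 and C9 and look near the close of the stretch. At 96% of the stretch of the path in which the bonds change, the electronic energy at B3LYP-D3(BJ)/def2-SVP in the gas phase is 25.9 kcal/mol below the minimum at the reactant end of the path, with C4-C9 at 1.69 Å (bond order 0.94). At 96% of that stretch the path is not yet at its end: the energy there lies 15.7 kcal/mol above the minimum at the product end of the path. The step has a reaction energy of -41.6 kcal/mol at B3LYP-D3(BJ)/def2-SVP in the gas phase, in electronic energy, between the minima at the two ends of the path. B3LYP-D3(BJ)/def2-SVP puts this step's reaction energy too high: on the same geometries ωB97M-V/def2-TZVP gives -49.7 kcal/mol.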